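`C[C:4]#[N+:8][S-:1].C[C:7](c1cccnc1)=[CH2:5]>>C[C:4]1=[N:8][S:1][C@:7](C)(c2cccnc2)[CH2:5]1`

`N#CC[C:4]#[N+:8][S-:1].C[C:7](c1cccnc1)=[CH2:5]>>C[C@:7]1(c2cccnc2)[S:1][N:8]=[C:4](CC#N)[CH2:5]1`

The pair shown is made of two reactions of a single class: from left to right as drawn, a 1,3-dipolar cycloaddition of a nitrile sulfide to an alkene each time.

Note to self: the alkene, the atom labels and the kind of ring on the right are the same in both reactions. The left-hand side of each member holds two molecules. One is the nitrile sulfide, a chain of C4, N8 and S1 with a triple bond between C4 and N8, a positive formal charge on N8 and a negative one on S1. The other is the alkene: terminal methylene carbon C5 is double-bonded to C7, and C7 carries a methyl group and a pyridine ring. The right-hand side of each member is one neutral molecule with a five-membered ring of three carbons, one nitrogen and one sulfur. Around that ring the atoms run C4, C5, C7, S1, N8. Two bonds are new: C4-C5 forms and S1-C7 forms. No bond is gone entirely. C4-N8 drops to a double bond, and C5-C7 drops to a single bond. The formal charges on N8 and S1 are gone. The one group that is changed is the group on C4: a methyl group in the methyl member, a cyanomethyl group in the cyanomethyl member. On both sides of each reaction it sits directly on C4, an atom whose bonds change. In the cyanomethyl member, a methylene carbon links C4 to the cyano group, which stands one carbon away from C4.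

The reaction energies compared are electronic ones, for the gas phase; at neither level is a structure relaxed again: reactants and products stand as optimised at B3LYP-D3(BJ)/def2-SVP; two reaction energies within 1.0 kcal/mol of each other are too close to call; otherwise the more negative one is named as the lower; either member's reaction energy is a difference between the separate, relaxed molecules of the two sides: right-hand side less left-hand side.

Taken at B3LYP-D3(BJ)/def2-SVP, the reaction energy is -40.8 kcal/mol in the methyl member's case and -48.2 kcal/mol in the cyanomethyl member's: a difference of 7.4 kcal/mol, and the cyanomethyl member lies lower.

At B3LYP-D3(BJ)/def2-TZVP the methyl member shows a reaction energy of -37.5 kcal/mol, the cyanomethyl member one of -45.0 kcal/mol; the difference comes to 7.5 kcal/mol, and the lower value belongs to the cyanomethyl member.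

The difference, the cyanomethyl member's reaction energy less the methyl member's, is itself a reaction energy: that of a formal exchange, the cyanomethyl member's reaction run forwards and the methyl member's run backwards.

From B3LYP-D3(BJ)/def2-SVP to B3LYP-D3(BJ)/def2-TZVP, +3.3 kcal/mol is the shift of the methyl member's reaction energy and +3.2 kcal/mol that of the cyanomethyl member's; with its sign, the difference is -7.4 kcal/mol before and -7.5 kcal/mol after the change, 0.1 kcal/mol apart.

Within the class (1,131 counted pairs from 621 reactions), by size, reaction energies shift by 3.6 kcal/mol in the median and differences change by 0.5 kcal/mol; eight in ten differences change by no more than 1.1 kcal/mol; a lower member is named at B3LYP-D3(BJ)/def2-SVP in 879 pairs; at B3LYP-D3(BJ)/def2-TZVP that member stays lower in 820, gives way in none, and the call is too close in 59; this pair was itself counted.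

If the pair is a new one of this class, estimate the difference at B3LYP-D3(BJ)/def2-TZVP by the one at B3LYP-D3(BJ)/def2-SVP; eight times out of ten the two lie within 1.1 kcal/mol; the lower member stays the lower in 820 of 879 pairs that can be ranked; the 0.5 kcal/mol of a difference compares with 3.6 kcal/mol for a reaction energy on its own: at least double; what is measured is the change of level, not the error of either level.

This pair's own difference changes by 0.1 kcal/mol between the two settings, within the rule's 1.1 kcal/mol; at B3LYP-D3(BJ)/def2-SVP as at B3LYP-D3(BJ)/def2-TZVP, the lower reaction energy belongs to the cyanomethyl member.

How often such an estimate holds was counted on some computed cases of the class; for further cases it may hold less often.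

With the geometries unchanged, a better level, ωB97M-V/def2-TZVP, gives reaction energies of -48.0 kcal/mol for the methyl member and -55.8 kcal/mol for the cyanomethyl member.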